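Notes to self: read the drawing slowly, atom by atom. The step as drawn: `CC(=O)N(C)[C:4]1=[C:7](C)[CH2:3][O:2][C:1](=O)[CH2:5]1>>CC(=O)N(C)[C:4]([C:7](C)=[CH2:3])=[CH2:5].O=[C:1]=[O:2]`.

Start at the reacting atoms. C4 carries a nitrogen, and that nitrogen also bears a methyl group and an acetyl group. C7 carries a methyl group and is drawn double-bonded to C4. C3 is a methylene carbon between C7 and O2. C5 is a methylene carbon between C4 and C1. C1 is a carbonyl carbon, so it holds a second oxygen besides O2. The reactant is a ring of six atoms.

Two bonds break as drawn, C5-C1 and C3-O2. They sit on either side of the O2-C1 link, and those two atoms leave with the carbonyl oxygen as carbon dioxide. What remains is a chain of four carbons, C5, C4, C7 and C3, with the nitrogen still on C4 and the methyl group still on C7. In that chain C5-C4 rises to a double bond, C7-C3 rises to a double bond, and C4-C7 drops to a single bond. O2-C1 rises to a double bond. The acetyl group and the two methyl groups are spectators in the drawing: none of their bonds changes.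

The step drawn here, read from left to right, is a retro-hetero-Diels-Alder loss of carbon dioxide from a 3,6-dihydro-2-pyranone to a diene.

Now the calculation. What follows is electronic energy at B3LYP-D3(BJ)/def2-SVP in the gas phase, with each barrier counted from the minimum at the reactant end of the path, wherever nothing else is named. Charges are IAO charges and bond orders are Wiberg bond orders in the IAO basis.

Look at C5-C1 and C3-O2 on the climb: the point at 2% of the stretch of the path in which the bonds change has an electronic energy at B3LYP-D3(BJ)/def2-SVP in the gas phase of 12.5 kcal/mol above the minimum at the reactant end of the path, with 1.52 Å for C5-C1 (bond order 0.94), 1.58 Å for C3-O2 (0.84).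

How high does the path go? The calculation gives a 34.7 kcal/mol barrier at B3LYP-D3(BJ)/def2-SVP in the gas phase, in electronic energy, above the minimum at the reactant end of the path. Beside it stands a 40.4 kcal/mol barrier at ωB97M-V/def2-TZVP//B3LYP-D3(BJ)/def2-SVP in the gas phase, in electronic energy, above the minimum at the reactant end of the path.

Where does the transition state lie? The transition state comes at 51% of the stretch of the path in which the bonds change. In terms of the bonds themselves, the two breaking bonds have made 50% of their change in bond order at the transition state, on average: by that measure (under 40% early, over 60% late) it is central; where it lies on the way, in per cent of the stretch, is another measure.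

Do C5-C1 and C3-O2 change together or one after the other? Along the path C5-C1 lags behind C3-O2. Each bond has its own midpoint: C3-O2 is half changed at 33% of the stretch of the path in which the bonds change, and C5-C1 is half changed at 68% of that stretch.

Look again at C5-C1 and C3-O2, on the product side of the saddle point: the point at 98% of the stretch of the path in which the bonds change has an electronic energy at B3LYP-D3(BJ)/def2-SVP in the gas phase of 17.2 kcal/mol above the minimum at the reactant end of the path, with 2.34 Å for C5-C1 (bond order 0.10), 2.66 Å for C3-O2 (0.01).

The point at 98% of that stretch is not the path's end: its energy stands 16.4 kcal/mol above the minimum at the product end of the path. The reaction as drawn comes to a 0.8 kcal/mol reaction energy at B3LYP-D3(BJ)/def2-SVP in the gas phase, in electronic energy, between the minima at the two ends of the path.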